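`C[C:9]1=[CH:5][CH:1]=[CH:7]C1.N#C[C:4]#[C:2]C#N>>C[C@@:9]12C[C@@H:7]([CH:1]=[CH:5]1)[C:2](C#N)=[C:4]2C#N`

`Cl[C:9]1=[CH:5][CH:1]=[CH:7]C1.N#C[C:4]#[C:2]C#N>>N#C[C:4]1=[C:2](C#N)[C@@H:7]2C[C@@:9]1(Cl)[CH:5]=[CH:1]2`

The two reactions drawn here belong to one class: read from left to right, each is a Diels-Alder reaction with an alkyne as the dienophile.

The two structures differ at C9 and nowhere else: C9 carries a methyl group in the methyl member and a chloro group in the chloro member. In each member the diene is a substituted cyclopentadiene, a five-membered carbon ring with the double bonds C9-C5 and C1-C7 and a methylene carbon that joins C7 to C9. The alkyne is the same molecule in both: dicyanoacetylene, whose triple bond C4-C2 has a cyano group on each carbon. Two bonds form, C9-C4 and C7-C2, and no bond breaks as drawn. C5-C1 rises to a double bond, C9-C5 and C1-C7 each drop to a single bond, and C4-C2 is drawn as a double bond in the products. The changed group sits directly on a reacting atom: C9 gains the bond to C4. Each product is a substituted norbornadiene, in which C9, C5, C1, C7, C2 and C4 make up a ring of six atoms. C9 and C7 are its bridgeheads, spanned by the methylene carbon, and the cyano groups stand on C4 and C2.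

Both members' barriers are counted from the separated molecules; which barrier is the lower is said only for gaps over 1.0 kcal/mol; no structure is optimised anew in the solvent model: the geometries are the gas-phase ones; the barriers are given in electronic energy, all of them at B3LYP-D3(BJ)/def2-SVP.

In the gas phase one finds a barrier of 4.4 kcal/mol for the methyl member and of 7.2 kcal/mol for the chloro member, a gap of 2.8 kcal/mol with the methyl member as the lower.

In a conductor-like polarizable continuum model of toluene, the methyl member has a barrier of 2.8 kcal/mol and the chloro member one of 5.6 kcal/mol; the methyl member's is the lower by 2.8 kcal/mol.

Between the gas phase and the conductor-like model of toluene the two barriers move by -1.6 kcal/mol (the methyl member) and -1.6 kcal/mol (the chloro member); the gap, the chloro member's barrier less the methyl member's, stays at +2.8 kcal/mol: unchanged to the tenth.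

Among 66 counted pairs that 88 reactions of the class form, the sizes of the moves have these medians: 0.6 kcal/mol for a barrier, 0.2 kcal/mol for a gap; for eight of ten gaps the move is 0.4 kcal/mol or less; 43 of the pairs have a gap that is called in the gas phase: in the conductor-like model of toluene the order is kept in 42 of these, turned round in none and too close to call in 1; this pair is one of those counted.

Turning to a further pair of the class, the gap in the gas phase carries over to the conductor-like model of toluene as it is, within 0.4 kcal/mol in eight cases of ten; against a gap's 0.2 kcal/mol, a barrier's own median move is 0.6 kcal/mol: twice as much or more; how true the continuum model is lies outside these numbers.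

The gap of this pair moves by 0.0 kcal/mol, which lies within the 0.4 kcal/mol that covers eight cases of ten; the methyl member has the lower barrier in the gas phase and in the conductor-like model of toluene alike: the order holds.

How often such an estimate holds was counted on some computed cases of the class; for further cases it may hold less often.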